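`Br/[CH:5]=[CH:2]/[CH:7]=[CH2:3].O=C1CCC[C:4](Cl)=[CH:8]1`

Look first at the bonds to be made, C3-C8 and C5-C4, in the reaction as drawn: `Br/[CH:5]=[CH:2]/[CH:7]=[CH2:3].O=C1CCC[C:4](Cl)=[CH:8]1>>O=C1CCC[C@@:4]2(Cl)[C@@H:5](Br)[CH:2]=[CH:7][CH2:3][C@@H:8]12`. The step drawn here, read from left to right, is a Diels-Alder reaction. Now read the rest of the drawing. C3 is the methylene end of the diene, C5 bears bromine, C4 bears chlorine, and C8 is bonded to the carbonyl carbon. No bond breaks outright: C3-C7, C2-C5 and C8-C4 each drop to a single bond, and C7-C2 rises to a double bond. The reacting atoms form a ring of six atoms at the transition state, and its shape is endo.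

So how high is the barrier? Which kind of energy do you quote, and from which zero do you count? One saddle point carries several numbers, and all of them are correct. Let us walk through them.

Fix the convention now: unless something else is named, barriers are counted from the separated molecules and given in electronic energy, in the gas phase, at ωB97M-V/def2-TZVP//B3LYP-D3(BJ)/def2-SVP. On that footing the step has a barrier of 23.4 kcal/mol in electronic energy above the separated molecules at ωB97M-V/def2-TZVP//B3LYP-D3(BJ)/def2-SVP in the gas phase. What about zero-point energy? With it, the step shows a barrier of 25.0 kcal/mol in electronic energy with zero-point energy above the separated molecules at ωB97M-V/def2-TZVP//B3LYP-D3(BJ)/def2-SVP in the gas phase. And enthalpy? Here you get a barrier of 24.2 kcal/mol in enthalpy above the separated molecules at ωB97M-V/def2-TZVP//B3LYP-D3(BJ)/def2-SVP in the gas phase. Next comes free energy. The calculation finds a barrier of 39.0 kcal/mol in free energy (harmonic, 1 atm) above the separated molecules at ωB97M-V/def2-TZVP//B3LYP-D3(BJ)/def2-SVP in the gas phase. Treat the low modes after Grimme and you have a barrier of 39.6 kcal/mol in free energy (low modes after Grimme, 1 atm) above the separated molecules at ωB97M-V/def2-TZVP//B3LYP-D3(BJ)/def2-SVP in the gas phase.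

What is left to choose? The standard state of a free energy for dissolved species is the fixed reference concentration at which each species is taken. Change the standard state and the harmonic treatment gives a barrier of 37.1 kcal/mol in free energy (harmonic, 1 M) above the separated molecules at ωB97M-V/def2-TZVP//B3LYP-D3(BJ)/def2-SVP in the gas phase. The low modes after Grimme, on that same standard state, give a barrier of 37.8 kcal/mol in free energy (low modes after Grimme, 1 M) above the separated molecules at ωB97M-V/def2-TZVP//B3LYP-D3(BJ)/def2-SVP in the gas phase.

From where do you count? The two partners can also form a complex, and you can take that complex as your zero. There the saddle point shows a barrier of 27.2 kcal/mol in electronic energy above the complex of the two partners at ωB97M-V/def2-TZVP//B3LYP-D3(BJ)/def2-SVP in the gas phase. Its free-energy counterpart is a barrier of 32.0 kcal/mol in free energy (harmonic, 1 atm) above the complex of the two partners at ωB97M-V/def2-TZVP//B3LYP-D3(BJ)/def2-SVP in the gas phase. What about the level used for the geometries? Counted from the complex of the two partners the barrier in electronic energy at B3LYP-D3(BJ)/def2-SVP in the gas phase is 5.7 kcal/mol higher than counted from the separated molecules. The depth of the complex is no sharp number here: in a double-zeta basis close partners borrow each other's basis functions, and that lowers both the complex and the transition state by a few kcal/mol against the separated molecules.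

Where does the step lead? The step has a reaction energy that comes to -35.1 kcal/mol in electronic energy between the minima at the two ends of the path at B3LYP-D3(BJ)/def2-SVP in the gas phase. It also has a reaction energy that comes to -36.3 kcal/mol in electronic energy between the minima at the two ends of the path at ωB97M-V/def2-TZVP//B3LYP-D3(BJ)/def2-SVP in the gas phase.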